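`O=c1o[cH:9][cH:4][cH:3][c:8]1C(F)(F)F.FC(F)(F)[C:6]#[CH:1]>>O=C1O[C@@H:9]2[CH:4]=[CH:3][C@@:8]1(C(F)(F)F)[C:6](C(F)(F)F)=[CH:1]2`

`O=c1o[cH:9][cH:4][cH:3][c:8]1C(F)(F)F.Br[C:6]#[CH:1]>>O=C1O[C@@H:9]2[CH:4]=[CH:3][C@@:8]1(C(F)(F)F)[C:6](Br)=[CH:1]2`

Read from left to right, both reactions drawn here are of one class: each is a Diels-Alder reaction of a 2-pyrone with an alkyne.

Same in both: the pyrone. It is a six-membered ring of five carbons and one oxygen, with a carbonyl carbon next to the ring oxygen. C9 is bonded to that oxygen, C8 to the carbonyl carbon, and C3 and C4 complete the ring between C8 and C9. C8 carries a trifluoromethyl group in both reactions. Each alkyne has a hydrogen on C1 and one group on C6.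

The bond changes are also shared. Two bonds form: C8-C6 and C9-C1. No bond breaks as drawn. In the pyrone ring, C8-C3 drops to a single bond, C4-C9 drops to a single bond, and C3-C4 rises to a double bond. C6-C1 goes from triple to double.

The one change is the group on C6. The trifluoromethyl member has a trifluoromethyl group there, and the bromo member has a bromine atom. C6 gains a bond in the reaction, which puts the varied group directly on a reacting atom.

Both products are bridged bicyclic lactones. C8 and C9 are the bridgeheads, joined by three two-atom bridges: C3-C4, C6-C1, and the carbonyl carbon with the ring oxygen. The product of the trifluoromethyl member has trifluoromethyl groups on the neighbouring atoms C8 and C6. The product of the bromo member has a trifluoromethyl group on C8 and bromine on C6.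

The energies at both levels rest on the geometries optimised at B3LYP-D3(BJ)/def2-SVP; both members' barriers are counted from the separated molecules; every barrier below is an electronic energy in the gas phase; which barrier is the lower is said only for gaps over 1.0 kcal/mol.

The trifluoromethyl member comes to a barrier of 19.2 kcal/mol at B3LYP-D3(BJ)/def2-SVP, the bromo member to one of 20.5 kcal/mol; between the two lies a gap of 1.3 kcal/mol, the trifluoromethyl member being the lower.

For the trifluoromethyl member the barrier at ωB97M-V/def2-TZVP is 24.4 kcal/mol, for the bromo member it is 25.9 kcal/mol, a gap of 1.5 kcal/mol with the trifluoromethyl member as the lower.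

The barriers move by +5.2 kcal/mol for the trifluoromethyl member and by +5.4 kcal/mol for the bromo member between B3LYP-D3(BJ)/def2-SVP and ωB97M-V/def2-TZVP; the gap, the bromo member's barrier less the trifluoromethyl member's, goes from +1.3 kcal/mol to +1.5 kcal/mol: a move of 0.2 kcal/mol.

Among 533 counted pairs that 315 reactions of the class form, barriers move by 4.6 kcal/mol in the median, gaps by 0.6 kcal/mol, each taken without its sign; in eight of ten pairs the gap moves by 1.4 kcal/mol at most; counted over the 344 pairs whose gap is called at B3LYP-D3(BJ)/def2-SVP: the same order at ωB97M-V/def2-TZVP in 251, the other order in 14, too close to call in 79; the count takes in this pair too.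

Turning to a further pair of the class, carry the gap over from B3LYP-D3(BJ)/def2-SVP to ωB97M-V/def2-TZVP unchanged and allow 1.4 kcal/mol, which covers eight cases of ten; against a gap's 0.6 kcal/mol, a barrier's own median move is 4.6 kcal/mol: twice as much or more; these numbers leave aside how near either level comes to the truth.

With 0.2 kcal/mol, the move of this pair's gap lies within the allowance of 1.4 kcal/mol; and the order stands: the lower barrier is the trifluoromethyl member's at B3LYP-D3(BJ)/def2-SVP and at ωB97M-V/def2-TZVP.

How often such an estimate holds was counted on some computed cases of the class; for further cases it may hold less often.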